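Start with what is drawn, as I would on a notepad before touching any numbers. Both reactions use the same diene, `[CH2:9]=[CH:6][C:1](=[CH2:3])F`, with a fluorine on C1, and C1 sits next to C3, one of the two methylene ends of the diene; C9 is the other end. The partner is `[CH2:7]=[C:2](F)C(=O)OC` in the fluoro member and `[CH2:7]=[C:2](Cl)C(=O)OC` in the chloro member. In each partner, C2 carries the ester group and a halogen, and C7 is a bare methylene end. Two bonds form, C9-C2 and C3-C7, and a six-membered ring closes. C6-C1 rises to a double bond, while C9-C6, C1-C3 and C2-C7 each drop to a single bond. The one thing changed is the halogen on C2, fluorine in one member and chlorine in the other. That halogen sits directly on an atom that gains a bond.

The forecaster reasoned that the main event would be electrons of the diene passing into the empty orbital of the dienophile. It reasoned that the lone pairs of fluorine would feed back into the double bond and raise that orbital. Chlorine should donate far less and should lower that orbital further. The forecaster judged that the size of chlorine at C2 would work against this and would shrink the gap without turning it round. The forecaster expected the chloro member to have the lower barrier and it guessed a figure for the gap.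

Energies are given in electronic energy at ωB97M-V/def2-TZVP//B3LYP-D3(BJ)/def2-SVP in the gas phase, unless something else is named, and a barrier is counted from the separated molecules. The blind forecast that the chloro member would have the lower barrier holds: the barrier in electronic energy above the separated molecules at ωB97M-V/def2-TZVP//B3LYP-D3(BJ)/def2-SVP in the gas phase for the fluoro member, 20.1 kcal/mol, is higher than that for the chloro member, 18.5 kcal/mol. As for the size of that gap, the blind forecast of 1.5 kcal/mol for the gap by which the chloro member would lie below the other, both barriers taken in electronic energy above the separated molecules at ωB97M-V/def2-TZVP//B3LYP-D3(BJ)/def2-SVP in the gas phase, came out 0.1 kcal/mol too small, which counts as a hit. With chlorine in place of fluorine on C2, the barrier in electronic energy above the separated molecules at ωB97M-V/def2-TZVP//B3LYP-D3(BJ)/def2-SVP in the gas phase of the chloro member lies 1.6 kcal/mol below that of the fluoro member.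

Now the two transition states. By bond order is meant the Wiberg bond order in the IAO basis, by charge the IAO charge, at B3LYP-D3(BJ)/def2-SVP. The change stands on C2, and the new bond there is C9-C2. C9-C2 at the transition state of the fluoro member, 2.45 Å, is shorter than that bond at the transition state of the chloro member, 2.55 Å. C7 carries only hydrogens, and the other new bond, C3-C7, closes there. C3-C7 at the transition state of the fluoro member, 2.10 Å, is longer than that bond at the transition state of the chloro member, 2.04 Å. Setting the two bonds against each other inside each structure, at the transition state of the fluoro member, C3-C7 is further along than C9-C2, and at the transition state of the chloro member, C3-C7 is further along than C9-C2. The transition state is early in both members.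

Next come the charges on the two carbons of the dienophile. The charge on C2 at the transition state of the fluoro member, 0.21 e, is more positive than that at the transition state of the chloro member, -0.09 e, and the charge on C7 at the transition state of the fluoro member, -0.28 e, is more negative than that at the transition state of the chloro member, -0.24 e. On the diene side, the two members are about the same in the charge on C9 and the charge on C3, all at the transition state. Both reactions end in the six-membered ring, and the reaction energy in electronic energy between the separate, relaxed molecules of the two sides at ωB97M-V/def2-TZVP//B3LYP-D3(BJ)/def2-SVP in the gas phase for the fluoro member, -49.2 kcal/mol, and that for the chloro member, -49.8 kcal/mol, are about the same. One comparison remains on the barriers: the barrier in electronic energy above the separated molecules at B3LYP-D3(BJ)/def2-SVP in the gas phase for the fluoro member, 13.3 kcal/mol, is higher than that for the chloro member, 11.4 kcal/mol.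

And the C9-C2 distance at the transition state: does it go along with the barrier in this pair?

In this pair the lower barrier in electronic energy above the separated molecules at ωB97M-V/def2-TZVP//B3LYP-D3(BJ)/def2-SVP in the gas phase goes with the longer C9-C2 distance at the transition state.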